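Begin at the reactant end of the path, before any bond has started to change: two separate molecules, a chain of three heavy atoms and an alkene with an ether in its side chain. The reaction as drawn is `[CH:9]#[N+:5][NH-:6].COC[CH:1]=[CH2:2]>>COC[C@H:1]1[CH:9]=[N:5][NH:6][CH2:2]1`.

The step drawn here, read from left to right, is a 1,3-dipolar cycloaddition of a nitrile imine to an alkene.

What is the nitrile imine here? In `[CH:9]#[N+:5][NH-:6]`, C9 carries one hydrogen and is joined by a triple bond to N5. N5 bears the formal positive charge and is singly bonded to N6. N6 bears one hydrogen and the formal negative charge. C9 and N6 are the two end atoms of the chain, and on each of them a hydrogen is the sole substituent.

What is the alkene? In `COC[CH:1]=[CH2:2]`, the double bond runs between C1 and C2. C2 is a terminal methylene with two hydrogens. C1 carries one hydrogen and a methoxymethyl group: a methylene joined to C1, then the ether oxygen, then a methyl group. The oxygen thus stands next to the carbon attached to C1, and it sits on none of the reacting atoms.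

Which new bonds join the two molecules? Two bonds form. C9-C1 forms between the carbon end of the nitrile imine and the substituted carbon of the alkene. N6-C2 forms between the nitrogen end of the nitrile imine and the methylene end of the alkene.

What becomes of the bonds already there? C1-C2 drops to a single bond. C9-N5 is drawn as a triple bond in the reactant and as a double bond in the product. Every hydrogen stays on the atom that carried it.

What comes out? The product is `COC[C@H:1]1[CH:9]=[N:5][NH:6][CH2:2]1`, a ring of five atoms that runs C1, C9, N5, N6, C2 and closes back on C1. C9 keeps its hydrogen, N6 keeps its hydrogen, and the drawn product carries no formal charges. C1 is a stereocentre as drawn, with its hydrogen and the methoxymethyl group.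

Between the two ends, at the saddle point, the reacting atoms form a ring of five atoms.

Energies are electronic, at B3LYP-D3(BJ)/def2-SVP in the gas phase, counted from the complex of the two partners; how far a bond has come means the share made of its change in Wiberg bond order between the path's two ends. 10.9 kcal/mol is the barrier, -55.6 kcal/mol the reaction energy. The saddle point has C9-C1 at 2.30 Å (bond order 0.26) and N6-C2 at 2.40 Å (bond order 0.24). There the two forming bonds have come 25% of their way on the mean; in its class, 273 steps computed alike, the median is 23% and eight of ten lie between 19% and 26%: this step lies at the upper edge of that span, within a point of its end. Cut in two at their median reaction energy, -56.0 kcal/mol, these steps part so: the more downhill half has its saddle points at a median of 22%, the other half at 25%: in this class the bonds have come less far at the saddle points of the more downhill steps; this step is of the less downhill half. Beside two other classes computed alike, from the most downhill on, each with its median reaction energy and the median of how far the bonds have come at its saddle points: this step's class, 273 steps: -56.0 kcal/mol, 23%; a transfer of two hydrogens from an amine borane to an imine, 36 steps: -19.1 kcal/mol, 38%; an ester pyrolysis (syn elimination of an acid from a carboxylic or carbonic ester), 54 steps: +9.6 kcal/mol, 53%. Eight of ten or more of the steps of this step's class keep within 4 points of its median; allow for as much on a next step of the class; less far the more downhill that next step is.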